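`FC(F)(F)/[CH:5]=[CH:9]/[CH:3]=[O:6].C1C[CH:4]=[CH:2]1`

We begin with the ring of six atoms in which the bonds change: C5, C9, C3, O6, C4 and C2. Let us put the whole reaction on the board, labels and all: `FC(F)(F)/[CH:5]=[CH:9]/[CH:3]=[O:6].C1C[CH:4]=[CH:2]1>>FC(F)(F)[C@@H:5]1[CH:9]=[CH:3][O:6][C@H:4]2CC[C@@H:2]12`. As drawn, from left to right, this step is a hetero-Diels-Alder reaction of a heterodiene with an alkene.

On the left we have two partners. The first, `FC(F)(F)/[CH:5]=[CH:9]/[CH:3]=[O:6]`, carries the trifluoromethyl group on C5, and its chain runs from C5 through C9 and C3 to the carbonyl oxygen O6. The second, `C1C[CH:4]=[CH:2]1`, is a four-membered ring, and C2 and C4 are the two carbons of its double bond. Now we read across the arrow. Two bonds form, C5-C2 and O6-C4, and they close a new ring of six atoms. C5-C9 drops to a single bond, C3-O6 drops to a single bond, C2-C4 drops to a single bond, and C9-C3 rises to a double bond. The four-membered ring stays, and it now shares C2 and C4 with the new ring, which holds C9 and C3 joined by that double bond and O6 as its one oxygen. C5, C2 and C4 are each stereocentres as drawn.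

The transition state we follow is the exo one. We want to track these bonds by number, and bond orders are Wiberg bond orders in the IAO basis. For the energies along the way we need a convention as well: here the level is B3LYP-D3(BJ)/def2-SVP in the gas phase, energies are told in electronic energy and a barrier is measured from the complex of the two partners, save where something else is named.

Where does the transition state lie? 45% of the stretch of the path in which the bonds change lies before the transition state. How high does it stand? The calculation finds a barrier of 16.5 kcal/mol in electronic energy above the complex of the two partners at B3LYP-D3(BJ)/def2-SVP in the gas phase. Beside it we write a barrier of 21.8 kcal/mol in electronic energy above the complex of the two partners at ωB97M-V/def2-TZVP//B3LYP-D3(BJ)/def2-SVP in the gas phase. How far have the forming bonds changed there? At the transition state the two forming bonds stand, on average, at 35% of their change in bond order; under 40% counts as early and over 60% as late, so it is early; the per cent of the stretch measures something else, the place on the way. Along the path the bonds change in one stage.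

Now we look at the pair C5 and C2 and the pair O6 and C4. The point at 49% of the stretch of the path in which the bonds change has an electronic energy at B3LYP-D3(BJ)/def2-SVP in the gas phase of 16.3 kcal/mol above the complex of the two partners, with 2.06 Å for C5-C2 (bond order 0.47), 2.15 Å for O6-C4 (0.31). Then we go back to the same atoms, C5 with C2 and O6 with C4. The point at 97% of that stretch has an energy of -24.8 kcal/mol, with 1.59 Å for C5-C2 (bond order 0.95), 1.60 Å for O6-C4 (0.85). The point at 97% of that stretch is not the path's end: its energy stands 12.8 kcal/mol above the minimum at the product end of the path. The calculation gives a reaction energy of -37.6 kcal/mol in electronic energy between the minima at the two ends of the path at B3LYP-D3(BJ)/def2-SVP in the gas phase.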